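Which bonds have to be made and broken in `FC(F)(F)[C:7]#[N+:1][O-:2].C/[CH:5]=[N:9]/c1ccc(Cl)cc1>>C[C@@H:5]1[O:2][N:1]=[C:7](C(F)(F)F)[N:9]1c1ccc(Cl)cc1`, and what do I allow for on the barrier of a next step of this kind?

Two bonds have to be made, C7-N9 and O2-C5. Two multiple bonds give up one bond each: C7-N1 drops to a double bond, and N9-C5 drops to a single bond. The step drawn here, read from left to right, is a 1,3-dipolar cycloaddition of a nitrile oxide to an imine.

Take the partners one at a time. The left-hand molecule, `[O-:2][N+:1]#[C:7]C(F)(F)F`, is the nitrile oxide, and it brings a chain of three reacting atoms: C7, N1 and O2. C7 carries the trifluoromethyl group and is joined by a triple bond to N1. N1 carries a formal positive charge. O2 is bonded to N1, has no other neighbour and carries a formal negative charge.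

The right-hand molecule, `C/[CH:5]=[N:9]/c1ccc(Cl)cc1`, is the imine, and it brings two reacting atoms, C5 and N9, joined by a double bond. C5 carries a methyl group and one hydrogen. N9 carries a phenyl ring with a chlorine at the para position.

Now lay the two partners side by side, with the ends of the chain facing the two imine atoms: O2 meets C5 and C7 meets N9. The product, `C[C@@H:5]1[O:2][N:1]=[C:7](C(F)(F)F)[N:9]1c1ccc(Cl)cc1`, has a new five-membered ring closed by these two bonds, and the formal charges are gone. C5 now bears four different groups and is drawn as one stereocentre.

Counted from the separated molecules: electronic energies, gas phase, geometries from B3LYP-D3(BJ)/def2-SVP throughout. From B3LYP/def2-SVP to B3LYP-D3(BJ)/def2-SVP this step's barrier goes from 10.5 kcal/mol to 2.4 kcal/mol: by -8.1 kcal/mol. The 50 steps of its class computed alike show -7.6 kcal/mol in the median for that change, eight of ten between -9.2 kcal/mol and -5.6 kcal/mol: this step lies inside that span. What to allow for on a next step of this class computed alike: 2.0 kcal/mol around the barrier at B3LYP/def2-SVP with the class's median added, as in eight of ten or more of these steps. For this step too the sum came within the allowance: 2.9 kcal/mol, 0.5 kcal/mol from its barrier at B3LYP-D3(BJ)/def2-SVP; without the median added the miss is 8.1 kcal/mol; this step is itself among the 50 steps counted.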